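How high is the barrier when an aryl radical carbon meets the double bond of an allyloxy group on the neighbouring ring carbon? The step as drawn is `c1c(ccc2c1cccc2)C(=O)c1nnn(c1)-c1c([c:5]cc(c1)C)OC[CH:3]=[CH2:9]>>c1(-n2nnc(c2)C(c2cc3c(cccc3)cc2)=O)c2[c:5](cc(C)c1)[C@H:3]([CH2:9])CO2`. The change drawn is an attack of an aryl radical on an allyl group that makes a five-membered ring.

In the reactant, C5 is the radical carbon of the benzene ring. Its neighbour bears the oxygen, and the oxygen carries a methylene group joined to C3, which is doubly bonded to the terminal carbon C9. The oxygen-bearing carbon has a second ring neighbour, which carries a triazole ring through nitrogen, and that triazole bears a ketone with a naphthalene ring; the benzene ring also has a methyl group. One bond forms, C3-C5. C9-C3 falls to a single bond, and the product as drawn places the radical on C9, the methylene carbon outside the new ring.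

Two questions are open. How close are C3 and C5 at the saddle point? And does C9-C3 there stand nearer its length in the reactant or its length in the product?

The optimised transition state has C3-C5 at 2.32 Å in the transition state and a C9-C3 distance of 1.34 Å in the transition structure. Beside these values stand a C9-C3 distance of 1.32 Å at the path's start, a C9-C3 distance of 1.49 Å at the product end of the path and a C3-C5 distance of 1.52 Å in the path's last minimum.

What, then, does this geometry cost in energy? For the answer, barriers count from the minimum on the reactant side, in gas-phase free energy (298 K and 1 atm, Grimme's treatment of low modes). A neural network potential named OrbMol v2 provided the energies and geometries. This step has a barrier that comes to 4.3 kcal/mol. Where does it finish? Across the whole step stands a reaction energy of -32.6 kcal/mol from one end of the path to the other. The path was traced from one initial conformer. The potential was fitted to ωB97M-V with def2-TZVPD.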